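`Fc1cc(F)cc([CH2:1][OH:4])c1.C1CC1[CH:2]=[O:9]`

Let us start with what sits on the reacting atoms. C1 bears a hydroxyl group, two hydrogens and a phenyl ring with two fluorine atoms on it, and C2 is an aldehyde carbon joined to a cyclopropyl group. We write the step on the board as `Fc1cc(F)cc([CH2:1][OH:4])c1.C1CC1[CH:2]=[O:9]>>Fc1cc(F)cc([CH:1]=[O:4])c1.C1CC1[CH2:2][OH:9]`. The step drawn here, read from left to right, is an uncatalysed transfer of two hydrogens from an alcohol to a carbonyl group. Reading the labels, we see that C1-H1 and O4-H4 break, while H1-C2 and H4-O9 form. C1-O4 rises to a double bond and C2-O9 drops to a single bond, so the alcohol on the left becomes an aldehyde and the aldehyde becomes an alcohol.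

From the structures alone, how high should the climb be? The forecaster reasoned that a transfer with no metal or acid to polarise the carbonyl would be demanding. It expected the benzylic carbon to help by stabilising positive character at C1. It thought the cyclopropyl group would do nothing to help C2 accept hydride. For the energy of the step, the forecaster reasoned that the new carbonyl would gain conjugation with the ring. It expected the fluorines to blunt that conjugation somewhat and the cyclopropyl group to stabilise the carbonyl being lost. The two sides should nearly cancel, and the step should run slightly downhill.

Now we go to the calculation. What follows is electronic energy at ωB97M-V/def2-TZVP on geometries from B3LYP-D3(BJ)/def2-SVP in the gas phase, with each barrier counted from the separated molecules, wherever nothing else is named. We arrive at a barrier that comes to 28.6 kcal/mol above the separated molecules, in electronic energy at ωB97M-V/def2-TZVP//B3LYP-D3(BJ)/def2-SVP in the gas phase. The blind forecast of 37.0 kcal/mol for the barrier in electronic energy above the separated molecules at ωB97M-V/def2-TZVP//B3LYP-D3(BJ)/def2-SVP in the gas phase proved 8.4 kcal/mol too high.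

Let us walk through the kinds of energy. Zero-point energy is the vibrational energy that a molecule keeps even in its lowest state. With that term in place we reach a barrier that comes to 25.4 kcal/mol above the separated molecules, in electronic energy with zero-point energy at ωB97M-V/def2-TZVP//B3LYP-D3(BJ)/def2-SVP in the gas phase. Enthalpy comes next, with a barrier that comes to 24.7 kcal/mol above the separated molecules, in enthalpy at ωB97M-V/def2-TZVP//B3LYP-D3(BJ)/def2-SVP in the gas phase. Free energy brings us to a barrier that comes to 37.8 kcal/mol above the separated molecules, in free energy (harmonic, 1 atm) at ωB97M-V/def2-TZVP//B3LYP-D3(BJ)/def2-SVP in the gas phase. The treatment of the low modes then gives a barrier that comes to 39.2 kcal/mol above the separated molecules, in free energy (low modes after Grimme, 1 atm) at ωB97M-V/def2-TZVP//B3LYP-D3(BJ)/def2-SVP in the gas phase. A change of standard state brings us to a barrier that comes to 37.3 kcal/mol above the separated molecules, in free energy (low modes after Grimme, 1 M) at ωB97M-V/def2-TZVP//B3LYP-D3(BJ)/def2-SVP in the gas phase.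

So far we have counted from the separated molecules. Let us now put the zero at the complex that the two partners form. Counted that way, we have a barrier that comes to 38.5 kcal/mol above the complex of the two partners, in electronic energy at ωB97M-V/def2-TZVP//B3LYP-D3(BJ)/def2-SVP in the gas phase. The same zero yields a barrier that comes to 34.9 kcal/mol above the complex of the two partners, in free energy (low modes after Grimme, 1 M) at ωB97M-V/def2-TZVP//B3LYP-D3(BJ)/def2-SVP in the gas phase. How far apart do the two zeros lie? Counted from the complex of the two partners the barrier in electronic energy at B3LYP-D3(BJ)/def2-SVP in the gas phase is 13.9 kcal/mol higher than counted from the separated molecules. Keep basis-set superposition in mind: with a double-zeta basis, partners that sit close use each other's basis functions, so the complex and the saddle point both come out a few kcal/mol too low relative to the separated molecules.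

Where does the step lead? We find a reaction energy that comes to 1.1 kcal/mol between the separate, relaxed molecules of the two sides, in electronic energy at ωB97M-V/def2-TZVP//B3LYP-D3(BJ)/def2-SVP in the gas phase. The blind forecast of -2.0 kcal/mol for the reaction energy in electronic energy between the separate, relaxed molecules of the two sides at ωB97M-V/def2-TZVP//B3LYP-D3(BJ)/def2-SVP in the gas phase proved 3.1 kcal/mol too low. The path itself has a reaction energy that comes to 6.0 kcal/mol between the minima at the two ends of the path, in electronic energy at ωB97M-V/def2-TZVP//B3LYP-D3(BJ)/def2-SVP in the gas phase. Last comes a reaction energy that comes to 6.2 kcal/mol between the minima at the two ends of the path, in electronic energy at B3LYP-D3(BJ)/def2-SVP in the gas phase.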